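I start with the neighbours of the moving bond. `[cH:3]1ccc[c:6]([c:9]1-[c:7]1[c:8]2[cH:10]cccc2c(n([c:2]1[C:4](=O)N(C)Cc1cc(cc(C(F)(F)F)c1)C(F)(F)F)C)=O)[CH3:1]` Around C9-C7, C3 bears a hydrogen, C6 bears a methyl group, C8 belongs to a fused ring and C2 bears an acyl carbon. A tolyl ring sits on one side of C9-C7 and an isoquinolone on the other. H1 belongs to the methyl group on C6. H10 sits on the ring carbon beside C8. H3 is the hydrogen on C3, and C4 is the amide carbonyl carbon on C2. I turn the tolyl ring about C9-C7. No bond forms or breaks: this is the passage of two joined aromatic rings through one plane. I fix the pairing next. In the flat form C6 lines up with C8, and C3 with C2. I note my source before I read on. Energies and coordinates stem from OrbMol v2 (a neural network potential).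

The forecaster saw both sides of C9-C7 as crowded, with the amide on C2 and the peri hydrogen H10 on one side and the methyl group on C6 on the other. It reasoned that the rings had to sit almost perpendicular at the start, a little short of it given the uneven flanks and the nearby amide. In the flat form it pictured the methyl group sliding past H10 while H3 slid past the amide carbon C4, and it judged this the kinder pairing because the methyl group avoided the amide. It reasoned that the amide had to turn roughly perpendicular to the isoquinolone ring to let H3 pass its face. It also expected both rings to bend out of plane, with C9-C7 stretching and its angles splaying open. Starting from a biaryl with ortho methyl groups on both sides, it added cost for the stiff peri hydrogen and the further contact at the amide, and it settled on a barrier well above that reference.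

Now I open the calculation. The potential was trained to match ωB97M-V in def2-TZVPD. I take the geometry first. Before the turn the twist about C9-C7 is about 90°, at the transition state 17°, after the turn about 70°. The guess of 83° for the twist at the start was about 7° too narrow. At the transition state the torsion C6-C9-C7-C2 comes to 167°. C9-C7 runs from 1.49 Å before the turn to 1.51 Å in the transition structure and to 1.49 Å after the turn. The angle C6-C9-C7 passes from 120° through 130° at the saddle to 122°. Next I read the contacts. Where C6 passes C8, H1···H10 closes to 1.95 Å in the transition structure. Where C3 passes C2, H3···C4 closes to 2.21 Å at the saddle. Then I turn to the energy. The measure is gas-phase electronic energy, from the starting minimum. The calculation yields a climb of 39.4 kcal/mol to the saddle point. The barrier rests on a single starting conformer. The guess of 28.0 kcal/mol for the barrier came out 11.4 kcal/mol too low. I also note 38.1 kcal/mol for the reverse step. The end lies 1.3 kcal/mol above the start. One limit stays with me. Only this passage was computed, not the one that brings C6 past C2.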